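`[Au+:5]<-1(<-[P:1](c2ccccc2)(c2ccccc2)c2ccccc2)<-[C:4](#[C:3]1c1c([NH2:2])nc(nc1Cc1ccccc1)SCCc1ccccc1)C`

Next to the metal Au5 sit the phosphorus atom P1 and the alkyne carbons C3 and C4. The step is drawn here: `[Au+:5]<-1(<-[P:1](c2ccccc2)(c2ccccc2)c2ccccc2)<-[C:4](#[C:3]1c1c([NH2:2])nc(nc1Cc1ccccc1)SCCc1ccccc1)C>>[Au:5]([C:3]1c2c(Cc3ccccc3)nc(SCCc3ccccc3)nc2[NH2+:2][C:4]=1C)<-[P:1](c1ccccc1)(c1ccccc1)c1ccccc1`. An arrow in the drawing marks a ligand atom that lends electrons to the metal, and neighbouring carbons with arrows are held side-on as one unit. In the starting complex Au5 bears triphenylphosphine. A neural network potential named OrbMol v2 yielded the structures and energies. C4 carries a methyl group, and C3 is bonded to a carbon of a pyrimidine ring. That ring carbon has two carbon neighbours in the ring: one holds the amino nitrogen N2, the other a benzyl group. The ring carbon between both ring nitrogens holds a sulfur atom, which bears a phenylethyl chain. The step is the attack of an ortho heteroatom on an aryl alkyne bound to gold. As the drawing has it, C4-N2 forms, and Au5-C4 breaks. After the step, a five-membered ring contains C3, C4, N2 and two pyrimidine carbons, and N2 bears two hydrogens and a formal positive charge. The whole is a cation with one charge, treated without a counterion.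

How far apart are the reacting atoms at the transition state, and how far has the metal moved from C4? C4-N2 is 2.23 Å at the saddle point and 1.52 Å after the step. Au5-C4 runs from 2.28 Å through 2.75 Å at the transition state to 3.06 Å. What happens between the metal and C3? At the saddle point Au5-C3 is 2.12 Å; it is 2.31 Å before the step and 2.07 Å after the step. What becomes of the alkyne unit? C3-C4 is 1.23 Å before the step, 1.26 Å at the saddle and 1.34 Å after the step. The angle Au5-C3-C4 goes from 73° through 106° at the saddle to 126°. Does the phosphine keep its place on the metal? Au5-P1 comes to 2.30 Å in the transition state, against 2.29 Å before the step and 2.32 Å after the step. The angle P1-Au5-C3 moves from 174° at the transition state to 173° after the step.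

What does the passage cost? OrbMol v2 approximates ωB97M-V/def2-TZVPD, and a small network taught at that level on like steps corrected its electronic energies. The electronic energies hold no zero-point energy. Counting starts at the first minimum, with gas-phase electronic energy, except where stated. The step demands a climb of 24.8 kcal/mol in electronic energy to the saddle point and a barrier that comes to 25.6 kcal/mol in free energy (298 K, one atmosphere, Grimme's treatment of low modes). The barrier is that of a single starting conformer. The step ends 5.9 kcal/mol above its start in electronic energy. The ring-closed product faces an activation barrier of 18.9 kcal/mol in electronic energy for the way back. The thermal terms were taken from the uncorrected potential. In free energy at 298 K, the end minus the start is 10.7 kcal/mol.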